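The reactant `N#[C:9][C@H:8](O)[C:4](N)=[O:5]` is built around a saturated carbon, C8, that carries four different things: a hydrogen, a hydroxyl group, the cyano group through its carbon C9, and the amide carbon C4. C4 in turn bears an amino group and is doubly bonded to O5. In the product `N#[C:9][O:5]/[C:4](N)=[CH:8]/O` the cyano group sits on O5, and C8 keeps its hydrogen and its hydroxyl group. Read as drawn, C9-O5 forms and C8-C9 breaks. C8-C4 rises to a double bond, and C4-O5 drops to a single bond. The reacting atoms C9, C8, C4 and O5 close a ring of four atoms at the transition state.

From the structures alone, a forecaster pictured the cyano carbon bridged between the atom it leaves and the atom it joins, and it thought that nothing else needed to happen. The forecaster concluded that no intermediate would intervene and that the path would run in one stage. The forecaster reasoned that the hydroxyl and amino groups should help the new double bond, and that O5 should be able to capture C9. The forecaster argued that the geometry of such a shift would nonetheless be costly, so the barrier was expected to be large. The forecaster judged the product to be the poorer side in energy, since a carbon-carbon bond and the amide would be given up for a cyanate ester and an enol. The transition state was therefore expected to be late. As for sequence, the forecaster expected C8-C9 to stretch and weaken before C9-O5 completed.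

Two conventions are needed for following the path: by bond order is meant the Wiberg bond order in the IAO basis, and energies are given in electronic energy at B3LYP-D3(BJ)/def2-SVP in the gas phase, unless something else is named, and a barrier is counted from the minimum at the reactant end of the path.

What to look at near the reactant end is the distance from the cyano carbon to the amide oxygen, set against the bond that still ties it to C8. In the calculation, 1% into the stretch of the path in which the bonds change, the electronic energy at B3LYP-D3(BJ)/def2-SVP in the gas phase stands at 25.1 kcal/mol above the minimum at the reactant end of the path; C9-O5 is 2.15 Å long (bond order 0.06), C8-C9 is 1.58 Å long (0.96).

The next question is where the saddle point stands between the two ends. On this scale, the transition state lies at 64% of the stretch of the path in which the bonds change. The blind forecast that the transition state would be late holds: judged by how far the bond changes have come, the transition state is late.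

At the top, the path has a barrier in electronic energy above the minimum at the reactant end of the path at B3LYP-D3(BJ)/def2-SVP in the gas phase that comes to 80.7 kcal/mol. A single-point energy on the same geometries gives a barrier in electronic energy above the minimum at the reactant end of the path at ωB97M-V/def2-TZVP//B3LYP-D3(BJ)/def2-SVP in the gas phase that comes to 82.1 kcal/mol. Concerning the height, the blind forecast of 52.0 kcal/mol for the barrier in electronic energy above the minimum at the reactant end of the path at B3LYP-D3(BJ)/def2-SVP in the gas phase was 28.7 kcal/mol too low.

How do the two bonds to C9 share the stretch? For the new bond, C9-O5 reaches half of its change at 54% of the stretch of the path in which the bonds change, and for the old one, C8-C9 reaches half of its change at 61% of that stretch. As to the sequence, the blind forecast that C8-C9 would change before C9-O5 along the path has the numbers leaning against it: they put C9-O5 ahead, though not by enough on every measure for a firm call.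

On the number of stages, the forecast that the path would run in one stage holds: the path runs in one stage.

What remains is the product end, where the same two distances are to be read again along with the energy still stored in the molecule. Here 98% into the stretch of the path in which the bonds change, the electronic energy at B3LYP-D3(BJ)/def2-SVP in the gas phase stands at 62.6 kcal/mol above the minimum at the reactant end of the path; C9-O5 is 1.32 Å long (bond order 1.09), C8-C9 is 2.29 Å long (0.06).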